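Notes to self: `CC(=O)c1ccc([C@@H:9]2[CH:6]=[CH:4][CH2:3][O:7][S@@:8]2=O)cc1>>CC(=O)c1ccc(/[CH:9]=[CH:6]\[CH:4]=[CH2:3])cc1.O=[S:8]=[O:7]` is the 4-acetylphenyl member, `O=[S@@:8]1[O:7][CH2:3][CH:4]=[CH:6][C@@H:9]1c1c(F)c(F)c(F)c(F)c1F>>O=[S:8]=[O:7].Fc1c(F)c(F)c(/[CH:9]=[CH:6]\[CH:4]=[CH2:3])c(F)c1F` is the pentafluorophenyl member. As drawn, from left to right, either reaction is a retro-hetero-Diels-Alder loss of sulfur dioxide from a sultine to a diene.

Same in both: a six-membered ring of S8, O7, C3, C4, C6 and C9. Going round it, S8 carries an exocyclic oxygen and is bonded to O7 and C9, O7 is bonded to the methylene carbon C3, C3 is bonded to C4, C4 is double-bonded to C6, and C6 is bonded to C9. C9 carries one hydrogen and an aryl group.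

Two bonds break in each reaction, C9-S8 and C3-O7. No pair of atoms that starts apart ends up bonded. C9-C6 rises to a double bond and C4-C3 rises to a double bond, while C6-C4 drops to a single bond. O7-S8 gains double-bond character.

The one group that is changed is the aryl group on C9. C9 is one end of the C9-S8 bond that breaks, which puts the group directly on a reacting atom. In the 4-acetylphenyl member it is a benzene ring joined to C9, with an acetyl group on the ring carbon opposite that attachment. In the pentafluorophenyl member it is a benzene ring joined to C9, with fluorine on each of the other five ring carbons.

Each reaction gives two molecules. One is sulfur dioxide, made of S8, O7 and the exocyclic oxygen. The other is a diene running C9, C6, C4, C3, with C3 as a terminal methylene and the aryl group on C9, drawn cis to C4 across C9-C6.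

The two barriers have one kind of zero: the reactant at its lowest located minimum; the level B3LYP-D3(BJ)/def2-SVP and the gas phase hold for every barrier here; gaps of 1.0 kcal/mol or less are left uncalled; both kinds of energy are asked on one set of geometries, optimised at B3LYP-D3(BJ)/def2-SVP, with the harmonic frequencies from there; the free energies are for 298.15 K, each molecule taken as an ideal gas at 1 atm.

In electronic energy the barrier is 22.3 kcal/mol for the 4-acetylphenyl member and 19.2 kcal/mol for the pentafluorophenyl member; the pentafluorophenyl member's is the lower by 3.1 kcal/mol.

In free energy one finds a barrier of 20.8 kcal/mol for the 4-acetylphenyl member and of 18.0 kcal/mol for the pentafluorophenyl member: the two lie 2.8 kcal/mol apart, and the pentafluorophenyl member has the lower barrier.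

Going from electronic energy to free energy, the barrier of the 4-acetylphenyl member moves by -1.5 kcal/mol, that of the pentafluorophenyl member by -1.2 kcal/mol; with its sign, as the pentafluorophenyl member's barrier less the 4-acetylphenyl member's, the gap reads -3.1 kcal/mol and then -2.8 kcal/mol: a move of 0.3 kcal/mol.

Over 240 counted pairs, made of 221 reactions of this class, by size, the median move is 2.0 kcal/mol for a barrier and 0.3 kcal/mol for a gap, and eight gaps of ten move by 0.6 kcal/mol or less; among the 117 pairs with a called gap in electronic energy the order is the same in free energy for 109, the other way round for none and too close to call for 8; this pair is one of those counted.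

With a further pair of the class in view, the gap in electronic energy stands for the gap in free energy, give or take 0.6 kcal/mol in eight cases of ten; a barrier by itself moves by 2.0 kcal/mol in the median, at least twice as far as a gap (0.3 kcal/mol); these numbers are on the change of the kind of energy alone, not on how true the harmonic treatment is.

With 0.3 kcal/mol, the move of this pair's gap lies within the 0.6 kcal/mol that eight of ten keep; and the order stands: the lower barrier is the pentafluorophenyl member's in electronic energy and in free energy.

How often such an estimate holds was counted on some computed cases of the class; for further cases it may hold less often.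

Each member's transition state is the exo one; the endo paths are not compared here. B3LYP-D3(BJ)/def2-SVP puts the electronic barriers too low: on the same geometries ωB97M-V/def2-TZVP gives 31.7 kcal/mol for the 4-acetylphenyl member and 29.3 kcal/mol for the pentafluorophenyl member.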